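`CC(C)(C)[C:3]#[N+:9][CH2-:8].CS[C:5]#[CH:1]>>CS[C:5]1=[CH:1][C:3](C(C)(C)C)=[N:9][CH2:8]1`

`CC(C)(C)[C:3]#[N+:9][CH2-:8].Br[C:5]#[CH:1]>>CC(C)(C)[C:3]1=[N:9][CH2:8][C:5](Br)=[CH:1]1`

One class holds both reactions shown: taken from left to right as drawn, either one is a 1,3-dipolar cycloaddition of a nitrile ylide to an alkyne.

Both reactions share the nitrile ylide on the left-hand side: C3 carries a tert-butyl group and is triply bonded to N9, which bears a positive formal charge and is singly bonded to the methylene end C8, with its negative formal charge. Beside it stands a terminal alkyne, with hydrogen on C1 and a triple bond between C1 and C5. In the methylthio member, C5 carries a methylthio group; in the bromo member, it carries a bromine atom. On the right-hand side of each reaction stands one neutral molecule with a ring of five atoms, read around as C1, C3, N9, C8 and C5. That ring contains two bonds absent from the left-hand side: C3-C1 and C8-C5. Both triple bonds are gone: C1-C5 is drawn as a double bond on the right, and so is C3-N9. The formal charges on N9 and C8 are gone as well. The one changed group stands on C5 on both sides, directly on an atom whose bonds change: C5 is an end of the triple bond C1-C5 on the left, and on the right an end of the double bond C1-C5 and of the new bond C8-C5.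

Neither the level nor the medium changes: each number is a reaction energy at B3LYP-D3(BJ)/def2-SVP in the gas phase; one definition serves both members: right-hand side less left-hand side, taken between the separate, relaxed molecules of the two sides; reactants and products keep the structures optimised at B3LYP-D3(BJ)/def2-SVP, where their harmonic frequencies are computed as well; two reaction energies within 1.0 kcal/mol of each other are too close to call; otherwise the more negative one is named as the lower; in the zero-point-corrected energy each molecule's electronic energy is raised by the zero-point energy of its harmonic vibrations.

The reaction energies in electronic energy are -97.3 kcal/mol (the methylthio member) and -100.6 kcal/mol (the bromo member): a difference of 3.3 kcal/mol, and the bromo member lies lower.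

The methylthio member's reaction energy in the zero-point-corrected energy amounts to -91.6 kcal/mol, the bromo member's to -95.2 kcal/mol; the two differ by 3.6 kcal/mol, with the bromo member the lower.

Run the bromo member's reaction forwards and the methylthio member's backwards, on paper: the energy of that exchange is the bromo member's reaction energy less the methylthio member's.

The methylthio member's reaction energy shifts by +5.7 kcal/mol between electronic energy and the zero-point-corrected energy; the bromo member's shifts by +5.4 kcal/mol; the difference between the two changes by 0.3 kcal/mol, from -3.3 kcal/mol to -3.6 kcal/mol.

For 330 counted pairs from 305 reactions of the class, a pair's difference changes by a median of 0.1 kcal/mol, against 5.7 kcal/mol for a reaction energy alone, both as sizes; in eight pairs out of ten the change is 0.5 kcal/mol or less; ranking is possible in electronic energy for 193 pairs: in the zero-point-corrected energy the ranking comes out the same in 187, opposite in none, too close to call in 6; the pairs counted for the class include this pair.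

If a pair is a new one of this class, carry the difference in electronic energy over unchanged; eight times out of ten the difference in the zero-point-corrected energy lies within 0.5 kcal/mol of that; the lower member stays the lower in 187 of 193 pairs that can be ranked; single reaction energies are shifted at least twice as much, 5.7 kcal/mol against 0.1 kcal/mol in the median; what is measured is the change of the kind of energy, not the error of the harmonic treatment.

This pair's own difference changes by 0.3 kcal/mol between the two settings, within the rule's 0.5 kcal/mol; in electronic energy as in the zero-point-corrected energy, the lower reaction energy belongs to the bromo member.

How often such an estimate holds was counted on some computed cases of the class; for further cases it may hold less often.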